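The groups at the reacting atoms can be read off the reaction as drawn, `C/[N:9]=[CH:2]/[CH:3]=[CH:5]\[O:4][C:7](=O)c1ccc(Br)cc1>>C[N:9](/[CH:2]=[CH:3]\[CH:5]=[O:4])[C:7](=O)c1ccc(Br)cc1`. The step drawn here, read from left to right, is a 1,5-shift of an acyl group from oxygen to nitrogen. In the reactant, N9 carries a methyl group and a double bond to C2. C2 bears one hydrogen and is linked by a single bond to C3. C3 also bears one hydrogen and is joined by a double bond to C5, which bears a hydrogen of its own and O4. O4 is an ester oxygen: its second bond runs to C7, the carbonyl carbon of the acyl group. Besides O4, C7 carries a doubly bonded oxygen that has no label and a phenyl ring with bromine para to the point of attachment. The chain N9, C2, C3, C5, O4 therefore links the imine nitrogen to the ester oxygen through five atoms. As drawn, the methyl group and C3 lie trans across the N9-C2 double bond, and C2 and O4 lie cis across the C3-C5 double bond. The acyl group changes its point of attachment: the N9-C7 bond forms and the O4-C7 bond breaks. In the same step, N9-C2 drops to a single bond, C2-C3 rises to a double bond, C3-C5 drops to a single bond, and C5-O4 rises to a double bond. In the product, N9 is an amide nitrogen bearing the methyl group, C2 and C7, C5 is an aldehyde carbon, and N9 and C5 stand cis across the new C2-C3 double bond. Both barriers are electronic energies in the gas phase, counted from the reactant at its lowest located minimum, on geometries from B3LYP-D3(BJ)/def2-SVP. Between B3LYP-D3(BJ)/def2-SVP and ωB97M-V/def2-TZVP this step's barrier moves by +1.6 kcal/mol: from 12.6 kcal/mol to 14.2 kcal/mol. Over 64 steps of the class, computed alike, that change has a median of +2.3 kcal/mol; its middle eight tenths run from +1.1 kcal/mol to +3.1 kcal/mol: this step lies inside that span. Add the class's median to a barrier at B3LYP-D3(BJ)/def2-SVP: in eight of ten or more of these steps the sum lay within 1.2 kcal/mol of the barrier at ωB97M-V/def2-TZVP; on a next step of the class allow for as much. On this step itself 12.6 kcal/mol with the median added gives 14.9 kcal/mol, 0.7 kcal/mol from the 14.2 kcal/mol at ωB97M-V/def2-TZVP: within that allowance.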